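`CC[C:4]1=[CH:6][S:2][C:7](C)(C)[CH:5]=[CH:9]1>>CC/[C:4]([CH:6]=[S:2])=[CH:9]/[CH:5]=[C:7](C)C`

`CO[C:4]1=[CH:6][S:2][C:7](C)(C)[CH:5]=[CH:9]1>>CO/[C:4]([CH:6]=[S:2])=[CH:9]/[CH:5]=[C:7](C)C`

Taken from left to right as drawn, the one reaction is a six-electron ring opening of a 2H-thiopyran, in which the bond from sulfur to the saturated ring carbon breaks, to an open-chain thiocarbonyl compound with a cis middle double bond and so is the other.

The single change between the two structures is the group on C4: an ethyl group in the ethyl member, a methoxy group in the methoxy member, attached through carbon in the one and through oxygen in the other. On the left-hand side of each reaction stands a six-membered ring that holds one sulfur atom. Around that ring S2 is bonded to C6 and C7, C7 carries two methyl groups, and C4-C6 and C5-C9 are drawn as double bonds. On the right-hand side stands an open chain, its atoms running S2, C6, C4, C9, C5, C7, with S2 and C7 at its two ends. S2-C7 breaks. S2-C6 rises to a double bond, C9-C4 rises to a double bond, and C7-C5 rises to a double bond. C5-C9 drops to a single bond, and C4-C6 drops to a single bond. On both sides the changed group sits directly on C4, an atom whose bonds change: C4 belongs to C4-C6 and to C9-C4. C6 stands between C4 and S2, and C9 and C5 stand between C4 and C7.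

Lower means more negative or less positive, and a lower member is named only where the two differ by more than 1.0 kcal/mol; one definition serves both members: right-hand side less left-hand side, taken between the reactant and the product, each at its lowest located minimum; the four reaction energies are electronic energies, computed at B3LYP-D3(BJ)/def2-SVP; the same structures, those optimised in the gas phase, are used in both media.

In the gas phase the reaction energy of the ethyl member is 10.5 kcal/mol and that of the methoxy member 12.4 kcal/mol: a difference of 1.9 kcal/mol, and the ethyl member lies lower.

For the reaction energy in a conductor-like polarizable continuum model of toluene the calculation returns 9.6 kcal/mol for the ethyl member and 12.1 kcal/mol for the methoxy member; the ethyl member's reaction energy is the lower of the two, by 2.5 kcal/mol.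

Subtracting the ethyl member's reaction energy from the methoxy member's gives the energy of a formal exchange: the methoxy member's reaction forwards, the ethyl member's backwards.

On going from the gas phase to the conductor-like model of toluene the reaction energy of the ethyl member shifts by -0.9 kcal/mol, the one of the methoxy member by -0.3 kcal/mol; the difference between the two changes by 0.6 kcal/mol, from +1.9 kcal/mol to +2.5 kcal/mol.

The count for this class covers 222 pairs built from 205 reactions: 0.3 kcal/mol is the median size of a difference's change, 0.7 kcal/mol that of a reaction energy's shift; in eight pairs out of ten the change is 0.6 kcal/mol or less; 181 pairs can be ranked in the gas phase, and in the conductor-like model of toluene the ranking is unchanged in 177, reversed in none and lost, as too close, in 4; this pair is part of that count.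

On a further pair from this class, take the difference in the conductor-like model of toluene to be its value in the gas phase: within 0.6 kcal/mol of that value eight times out of ten; the ranking is kept in 177 of 181 ranked pairs; for a single reaction energy the median shift is 0.7 kcal/mol, two times the difference's 0.3 kcal/mol or more; the accuracy of the continuum model is not what these counts test.

In this pair the difference changes by 0.6 kcal/mol, within the rule's 0.6 kcal/mol; in the gas phase as in the conductor-like model of toluene, the lower reaction energy belongs to the ethyl member.

How often such an estimate holds was counted on some computed cases of the class; for further cases it may hold less often.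

The gas-phase reaction energies are better taken from ωB97M-V/def2-TZVP, which on the same geometries gives +17.5 kcal/mol for the ethyl member and +20.4 kcal/mol for the methoxy member.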